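`N(c1cc(c(c(Cl)[c:5]1)OC)Cl)(C[CH:7]=[CH2:2])C(=O)Nc1cc(nc(c1)Cl)Cl`

Which bonds must be made and which broken among C2, C5 and C7 in `N(c1cc(c(c(Cl)[c:5]1)OC)Cl)(C[CH:7]=[CH2:2])C(=O)Nc1cc(nc(c1)Cl)Cl>>c1c2[c:5]([CH2:2][CH:7]CN2C(=O)Nc2cc(Cl)nc(c2)Cl)c(c(c1Cl)OC)Cl`? C2-C5 forms, joining the terminal methylene carbon of the allyl group to the ring carbon C5. Nothing in the drawing breaks outright, while C2-C7 becomes single. The change drawn is an attack of an aryl radical on an allyl group that makes a six-membered ring.

What sits beside these atoms? C5 carries no hydrogen in the reactant, and its ring neighbours are the carbon bearing the nitrogen and a carbon bearing chlorine. C7 carries one hydrogen and is linked through a methylene group to that same nitrogen, which also bears a carbonyl group. In the product C7 is left with an open valence, bonded to C2, a methylene carbon and one hydrogen.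

Lengths come next. What does the double bond look like in the reactant? The calculation finds a C2-C7 separation of 1.32 Å in the path's first minimum. How far apart are C2 and C5 at the transition state, and what has become of the double bond there? The computed structure has C2-C5 measuring 2.38 Å in the transition state, beside C2-C7 at 1.34 Å at the saddle point. And in the product? That structure has C2-C5 at 1.51 Å at the product end of the path and C2-C7 at 1.49 Å at the end of the path.

What the step costs is a separate question. OrbMol v2 (a neural network potential) supplied both energies and geometries. For the energies, gas-phase free energy (298 K and 1 atm, Grimme's treatment of low modes) is meant, counted from the minimum on the reactant side. How high is the barrier? This step has a barrier that comes to 2.3 kcal/mol. And where does the step finish? Its balance is a reaction energy of -40.5 kcal/mol from start to end of the path. One initial conformer lies behind the barrier. The potential stands in for ωB97M-V in def2-TZVPD.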